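In `CO[C:7](=[O:4])[N-:6][N+:3]#[C:1]c1ccc(C(F)(F)F)cc1>>CO[c:7]1[o:4][c:1](-c2ccc(C(F)(F)F)cc2)[n:3][n:6]1` the bond that has to be made is C1-O4. Nothing in the drawing breaks outright. C7-O4 drops to a single bond, N6-C7 gains double-bond character, and C1-N3 starts as the triple bond of the open chain and ends inside the ring. Read the reactant from left to right: a methoxy group on C7, C7 carrying O4 and bonded to N6, N6 bearing the negative charge, N3 bearing the positive charge, and C1 carrying the benzene ring with its trifluoromethyl group. O4 and C1 stand at the two ends of the chain O4, C7, N6, N3, C1, and the new bond ties those ends together. The product carries a five-membered ring and no formal charges.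

As drawn, from left to right, this step is a ring closure of an N-acyl nitrile imine to a 1,3,4-oxadiazole. The ring closes through the carbonyl oxygen of the alkoxycarbonyl group on nitrogen, not through that group's alkoxy oxygen.

Anyone planning this reaction has a few plain questions. How high is the climb to the saddle point? From which point is it counted? How much does the figure move with the level of theory, and with a solvent around the molecule? Where does the step end up?

The setting, unless another is named: electronic energy, ωB97M-V/def2-TZVP//B3LYP-D3(BJ)/def2-SVP, the gas phase; a barrier is measured from the reactant at its lowest located minimum. The figure to quote for this molecule is a barrier above the reactant at its lowest located minimum, in electronic energy at ωB97M-V/def2-TZVP//B3LYP-D3(BJ)/def2-SVP in the gas phase that comes to 6.4 kcal/mol.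

One molecule closes on itself in this step. The path has a minimum at its reactant end, and that minimum is a starting point of its own. Counted from there, the calculation reports a barrier above the minimum at the reactant end of the path, in electronic energy at ωB97M-V/def2-TZVP//B3LYP-D3(BJ)/def2-SVP in the gas phase that comes to 6.9 kcal/mol.

The structures now stay fixed, and only the energy method changes. One set of structures, the saddle point and the minima on both sides as optimised at B3LYP-D3(BJ)/def2-SVP, gives a barrier in electronic energy above the reactant at its lowest located minimum in the gas phase of 9.2 kcal/mol at B3LYP-D3(BJ)/def2-SVP, 8.7 kcal/mol at B3LYP/6-31G(d), 7.3 kcal/mol at B3LYP-D3(BJ)/6-31G(d), 8.9 kcal/mol at B3LYP-D3(BJ)/def2-TZVP and 6.4 kcal/mol at ωB97M-V/def2-TZVP. Three of these levels can then be held against the level that made the geometries. To begin, set against B3LYP-D3(BJ)/def2-SVP, B3LYP/6-31G(d)//B3LYP-D3(BJ)/def2-SVP moves the barrier, counted from the reactant at its lowest located minimum, by 0.5 kcal/mol, which counts as about the same, both in electronic energy in the gas phase. Next, set against B3LYP-D3(BJ)/def2-SVP, B3LYP-D3(BJ)/6-31G(d)//B3LYP-D3(BJ)/def2-SVP lowers the barrier, counted from the reactant at its lowest located minimum, by 1.9 kcal/mol, both in electronic energy in the gas phase. Then, set against B3LYP-D3(BJ)/def2-SVP, B3LYP-D3(BJ)/def2-TZVP//B3LYP-D3(BJ)/def2-SVP moves the barrier, counted from the reactant at its lowest located minimum, by 0.3 kcal/mol, which counts as about the same, both in electronic energy in the gas phase.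

Reactions are run in solvents, and the calculation brings in two of them, each through two continuum models. For the one solvent, the barrier, counted from the reactant at its lowest located minimum, rises by 1.5 kcal/mol on the way from the gas phase into a conductor-like polarizable continuum model of toluene, at B3LYP-D3(BJ)/def2-SVP, in electronic energy. With its second model, the barrier, counted from the reactant at its lowest located minimum, rises by 1.8 kcal/mol on the way from the gas phase into the SMD (solvation model based on density) continuum model of toluene, at B3LYP-D3(BJ)/def2-SVP, in electronic energy. Turning to the other solvent, the barrier, counted from the reactant at its lowest located minimum, rises by 3.0 kcal/mol on the way from the gas phase into a conductor-like polarizable continuum model of acetonitrile, at B3LYP-D3(BJ)/def2-SVP, in electronic energy. With its second model, the barrier, counted from the reactant at its lowest located minimum, rises by 3.0 kcal/mol on the way from the gas phase into the SMD (solvation model based on density) continuum model of acetonitrile, at B3LYP-D3(BJ)/def2-SVP, in electronic energy.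

That leaves the end of the path, with the ring in place. The step shows a -25.2 kcal/mol reaction energy between the minima at the two ends of the path, in electronic energy at B3LYP-D3(BJ)/def2-SVP in the gas phase. It also shows a -34.4 kcal/mol reaction energy between the minima at the two ends of the path, in electronic energy at ωB97M-V/def2-TZVP//B3LYP-D3(BJ)/def2-SVP in the gas phase.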